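`C#C[NH:9][O:2][CH3:8]`

An ethynyl group and one hydrogen sit on N9, O2 is bonded to N9, and the methyl carbon C8 sits on O2, as the step is drawn: `C#C[NH:9][O:2][CH3:8]>>C#C[N@H+:9]([O-:2])[CH3:8]`. The bonds that change in this step: a carbon-nitrogen bond forms and a carbon-oxygen bond breaks; the members of its class, steps that start from one molecule, drawn from two public data sets and recomputed here, share this pattern. Membership goes by the changing bonds and by which of them share an atom, not by what else the molecule bears; the largest member has 10 non-hydrogen atoms. The reactant `C#C[NH:9][O:2][CH3:8]` is a neutral open chain of five non-hydrogen atoms, a hydroxylamine ether with no formal charge on any atom. Its carbon-carbon triple bond is terminal, and the inner alkyne carbon is the attachment point to N9. The reacting atoms form a three-atom chain, N9, O2, C8, with O2 in the middle. C8 carries three hydrogens and has O2 as its only non-hydrogen neighbour. C8-O2 breaks and C8-N9 forms in the same step, so the methyl group passes from O2 to N9. The product `C#C[N@@H+:9]([CH3:8])[O-:2]` is an amine oxide: N9 now bears four different substituents, the new methyl group among them, with a formal positive charge and a defined configuration as drawn, and O2, now bonded to N9 alone, bears a formal negative charge. On geometries from B3LYP-D3(BJ)/def2-SVP throughout: electronic energies in the gas phase, with barriers from the minimum at the reactant end of the path. From B3LYP-D3(BJ)/def2-SVP to ωB97M-V/def2-TZVP this step's barrier goes from 81.7 kcal/mol to 79.4 kcal/mol: by -2.3 kcal/mol. Of its class 120 steps are computed alike: for them that move has a median of -0.6 kcal/mol, and eight of ten lie between -2.1 kcal/mol and +3.6 kcal/mol: this step lies under the lower end of that span. The class moves by -0.6 kcal/mol in the median, by less than its allowance; on a single step the median may help or not; what carries over to a next step computed alike is the barrier at B3LYP-D3(BJ)/def2-SVP plus the class's median, with an allowance of 4.2 kcal/mol, as an estimate of the barrier at ωB97M-V/def2-TZVP: it held in eight of ten or more of these steps. With nothing added this step's barriers at B3LYP-D3(BJ)/def2-SVP and at ωB97M-V/def2-TZVP lie 2.3 kcal/mol apart; with the median added the sum reads 81.1 kcal/mol and misses by 1.7 kcal/mol: within the allowance; the allowance is the greater distance from the median to an end of the span, so a step past the end nearer the median may still lie within it. This step belongs to the 120 steps counted.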